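`C=[CH:3][O:7][C:8](O)(O)[O:2]C`

Let us start with the bonds. C3-O2 forms, and two bonds break, namely C3-O7 and C8-O2. We draw the reactant as `C=[CH:3][O:7][C:8](O)(O)[O:2]C`. The vinyl carbon C3 hangs on O7, O7 hangs on C8, and C8 carries two hydroxyl groups and the methoxy oxygen O2. On the product side we have `O[C:8](O)=[O:7]` and `C=[CH:3][O:2]C`. So the vinyl group moves from one oxygen to the other, and the piece that stays on C8 leaves as carbonic acid. In the drawing C8-O7 rises to a double bond.

Now we trace the reacting atoms on the board: C3, O7, C8, O2, and back to C3. At the transition state these form a ring of four atoms.

What do we want to know? Where on the path does the transition state lie? Do the bond that C3 gives up and the bond that it takes on change in one movement, or one after the other? And how high is the climb?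

Two conventions go up in the corner of the board. On the bookkeeping of electrons, charges are IAO charges and bond orders are Wiberg bond orders in the IAO basis. On the energies, what follows is electronic energy at B3LYP-D3(BJ)/def2-SVP in the gas phase wherever nothing else is named, with each barrier counted from the minimum at the reactant end of the path.

We begin at the reactant end and look at the distance between C3 and the methoxy oxygen, next to the two bonds still drawn as single bonds. In the calculation, 1% into the stretch of the path in which the bonds change, the electronic energy at B3LYP-D3(BJ)/def2-SVP in the gas phase stands at 15.4 kcal/mol above the minimum at the reactant end of the path; C3-O2 is 2.17 Å long (bond order 0.05), C3-O7 is 1.42 Å long (0.96), C8-O2 is 1.41 Å long (0.91).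

Next we walk on and look at the same three bonds in the four-membered ring, with an eye on what C3 holds on either side. There, 48% into that stretch the energy stands at 57.2 kcal/mol; C3-O2 is 1.70 Å long (bond order 0.56), C3-O7 is 1.78 Å long (0.49), C8-O2 is 1.62 Å long (0.58).

Now the question of where the saddle point sits. On this path, the transition state comes at 48% of the stretch of the path in which the bonds change.

Now the question of sequence at C3, the atom that trades one oxygen for another. As computed, along the path C3-O7 and C3-O2 change together.

The height of the climb remains. For this exchange the path itself has a barrier of 57.2 kcal/mol in electronic energy above the minimum at the reactant end of the path at B3LYP-D3(BJ)/def2-SVP in the gas phase. A single-point energy on the same geometries yields a barrier of 57.4 kcal/mol in electronic energy above the minimum at the reactant end of the path at ωB97M-V/def2-TZVP//B3LYP-D3(BJ)/def2-SVP in the gas phase.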